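`CO/[C:2]([CH:3]=[CH2:10])=[CH:1]/[CH:9]=[CH:7]\[CH3:4]>>CO[C:2](=[CH:3]/[CH3:10])/[CH:1]=[CH:9]\[CH:7]=[CH2:4]`

`CC/[C:2]([CH:3]=[CH2:10])=[CH:1]/[CH:9]=[CH:7]\[CH3:4]>>CC[C:2](=[CH:3]/[CH3:10])/[CH:1]=[CH:9]\[CH:7]=[CH2:4]`

Each of the two reactions drawn here, read from left to right, is a [1,7]-sigmatropic hydrogen shift.

Same in the methoxy member and the ethyl member: an open chain of seven carbons, running C4, C7, C9, C1, C2, C3, C10, with C4 a methyl end carrying H4 and C10 a methylene end. Each reactant is a conjugated triene, its double bonds at C3-C10, C1-C2 and C7-C9. H4-C10 forms and H4-C4 breaks. Along the chain, C3-C10, C1-C2 and C7-C9 drop to single bonds, and C4-C7, C9-C1 and C2-C3 rise to double bonds. The one change is the group on C2: methoxy in the methoxy member, ethyl in the ethyl member. C2 is neither C4 nor C10, and it is next to neither: C3 stands between C2 and C10, and C1, C9 and C7 between C2 and C4. The products are again conjugated trienes, with C4 now a methylene end, C10 a methyl end, and the group still on C2.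

Both media use one set of geometries, optimised in the gas phase; the barriers are given in electronic energy, all of them at B3LYP-D3(BJ)/def2-SVP; no lower barrier is named where the two lie within 1.0 kcal/mol; for either member a barrier is the height above the reactant at its lowest located minimum.

In the gas phase the barrier is 25.4 kcal/mol for the methoxy member and 22.9 kcal/mol for the ethyl member; the gap is 2.5 kcal/mol, and the lower barrier is the ethyl member's.

In a conductor-like polarizable continuum model of toluene one finds a barrier of 25.6 kcal/mol for the methoxy member and of 23.3 kcal/mol for the ethyl member: the two lie 2.3 kcal/mol apart, and the ethyl member has the lower barrier.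

Set against the gas phase, the conductor-like model of toluene moves the methoxy member's barrier by +0.2 kcal/mol and the ethyl member's by +0.4 kcal/mol; taken as the ethyl member's barrier less the methoxy member's, the gap is -2.5 kcal/mol in the gas phase and -2.3 kcal/mol in the conductor-like model of toluene, a move of 0.2 kcal/mol.

Among 164 counted pairs that 66 reactions of the class form, a single barrier moves by a median of 0.3 kcal/mol, the gap of a pair by a median of 0.1 kcal/mol, signs left aside; eight of ten gaps stay within 0.3 kcal/mol; of the 102 pairs whose gap is called in the gas phase, the order in the conductor-like model of toluene is the same in 98, the reverse in none and too close to call in 4; this pair is among those counted.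

Turning to a further pair of the class, the gap in the conductor-like model of toluene is estimated as the gap in the gas phase, plus or minus 0.3 kcal/mol in eight cases of ten; a single barrier is another matter: its median move, 0.3 kcal/mol, is at least twice the gap's, 0.1 kcal/mol; these numbers leave aside how near the continuum model comes to the truth.

The gap of this pair moves by 0.2 kcal/mol, which lies within the 0.3 kcal/mol that covers eight cases of ten; the pair's order holds: the ethyl member has the lower barrier in the gas phase and in the conductor-like model of toluene.

How often such an estimate holds was counted on some computed cases of the class; for further cases it may hold less often.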